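The diene `[CH2:5]=[CH:3]/[CH:9]=[CH:7]/C(F)(F)F` carries a trifluoromethyl group on its terminus C7, while the other terminus, C5, is an unsubstituted methylene end. In the acrylate `[CH2:2]=[CH:1]C(=O)OC` the ester group stands on C1, and C2 is again a methylene end. The product `COC(=O)[C@@H:1]1[CH2:2][CH2:5][CH:3]=[CH:9][C@H:7]1C(F)(F)F` has a six-membered ring in which the carbon bearing the trifluoromethyl group is joined to the carbon bearing the ester group. Two bonds form, C5-C2 and C7-C1. C3-C9 rises to a double bond, whereas C5-C3, C9-C7 and C2-C1 each drop to a single bond. The reacting atoms form a ring of six atoms at the saddle point, which has the exo shape, with the ester carbonyl group s-cis to the reacting C2-C1 double bond.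

How high should the climb be, judged from the structures alone? The forecaster reasoned that the trifluoromethyl group pulls electron density out of the diene, so that it should be a weaker donor toward an acrylate that is itself poor in electrons. It also expected a cost from joining two substituted carbons. The barrier was therefore expected to lie somewhat above that of the parent butadiene case. For the reaction energy, the forecaster argued that trading two pi bonds for two sigma bonds should release much energy, and that the two neighbouring groups in the product would trim this slightly.

Before any energy is quoted its convention must be fixed: the level is ωB97M-V/def2-TZVP//B3LYP-D3(BJ)/def2-SVP in the gas phase and the energies are given in electronic energy, unless something else is named; a barrier is counted from the separated molecules. For this saddle point the calculation gives a 17.6 kcal/mol barrier in electronic energy above the separated molecules at ωB97M-V/def2-TZVP//B3LYP-D3(BJ)/def2-SVP in the gas phase. The blind forecast of 23.0 kcal/mol for the barrier in electronic energy above the separated molecules at ωB97M-V/def2-TZVP//B3LYP-D3(BJ)/def2-SVP in the gas phase was 5.4 kcal/mol too high. Across the whole step the computed result is a reaction energy of -47.8 kcal/mol in electronic energy between the separate, relaxed molecules of the two sides at ωB97M-V/def2-TZVP//B3LYP-D3(BJ)/def2-SVP in the gas phase. On that quantity, the blind forecast of -37.0 kcal/mol for the reaction energy in electronic energy between the separate, relaxed molecules of the two sides at ωB97M-V/def2-TZVP//B3LYP-D3(BJ)/def2-SVP in the gas phase was 10.8 kcal/mol too high.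

The same saddle point can be referred to another starting point. The two partners form a complex, and from it one obtains a 21.2 kcal/mol barrier in electronic energy above the complex of the two partners at ωB97M-V/def2-TZVP//B3LYP-D3(BJ)/def2-SVP in the gas phase.

The level of theory is the next variable, with the geometries kept fixed: on the geometries optimised at B3LYP-D3(BJ)/def2-SVP, the saddle point's and those of the minima on both sides, the barrier in electronic energy above the separated molecules in the gas phase comes to 9.7 kcal/mol at B3LYP-D3(BJ)/def2-SVP, 19.7 kcal/mol at B3LYP/6-31G(d), 9.2 kcal/mol at B3LYP-D3(BJ)/6-31G(d), 18.8 kcal/mol at ωB97X-D/def2-TZVP and 17.6 kcal/mol at ωB97M-V/def2-TZVP. Against the geometry's own level, going from B3LYP-D3(BJ)/def2-SVP to B3LYP/6-31G(d)//B3LYP-D3(BJ)/def2-SVP, in electronic energy in the gas phase, raises the barrier, counted from the separated molecules, by 9.9 kcal/mol. In the second case, going from B3LYP-D3(BJ)/def2-SVP to B3LYP-D3(BJ)/6-31G(d)//B3LYP-D3(BJ)/def2-SVP, in electronic energy in the gas phase, moves the barrier, counted from the separated molecules, by 0.5 kcal/mol, which counts as about the same. For the third, going from B3LYP-D3(BJ)/def2-SVP to ωB97X-D/def2-TZVP//B3LYP-D3(BJ)/def2-SVP, in electronic energy in the gas phase, raises the barrier, counted from the separated molecules, by 9.1 kcal/mol.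

The medium comes last. With acetonitrile as a continuum, going from the gas phase to a conductor-like polarizable continuum model of acetonitrile at B3LYP-D3(BJ)/def2-SVP, in electronic energy, raises the barrier, counted from the separated molecules, by 1.2 kcal/mol, and going from the gas phase to the SMD (solvation model based on density) continuum model of acetonitrile at B3LYP-D3(BJ)/def2-SVP, in electronic energy, moves the barrier, counted from the separated molecules, by 0.5 kcal/mol, which counts as about the same. For toluene, going from the gas phase to a conductor-like polarizable continuum model of toluene at B3LYP-D3(BJ)/def2-SVP, in electronic energy, moves the barrier, counted from the separated molecules, by 0.7 kcal/mol, which counts as about the same, and going from the gas phase to the SMD (solvation model based on density) continuum model of toluene at B3LYP-D3(BJ)/def2-SVP, in electronic energy, moves the barrier, counted from the separated molecules, by 0.5 kcal/mol, which counts as about the same.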